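`COC/[CH:3]=[CH:7]/[CH:1]=[CH2:4].FC[CH:8]=[O:9]`

Six atoms make up the ring at the saddle point of this step: C3, C7, C1, C4, C8 and O9. They belong to the reaction `COC/[CH:3]=[CH:7]/[CH:1]=[CH2:4].FC[CH:8]=[O:9]>>COC[C@H:3]1[CH:7]=[CH:1][CH2:4][C@@H:8](CF)[O:9]1`. The step drawn here, read from left to right, is a hetero-Diels-Alder reaction of a diene with a heterodienophile.

Which bonds change in that ring? Read from the drawing, the methylene end C4 meets the carbonyl carbon C8, and C4-C8 forms. At the other end of the chain, C3, which carries the methoxymethyl group, meets O9, and C3-O9 forms. C8-O9 drops to a single bond. C7-C3 drops to a single bond, C4-C1 drops to a single bond, and C1-C7 rises to a double bond. The fluoromethyl group stays on C8. The product is a six-membered ring with O9 in it and one carbon-carbon double bond, between C7 and C1.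

On which structures do the energies rest? The saddle point and the minima on both sides were optimised at B3LYP-D3(BJ)/def2-SVP in the gas phase, the level of the geometry. Each of B3LYP/def2-SVP and M06-2X/6-311+G(d,p) is a single point on those geometries.

What does each change of level do to the barrier of this one saddle point? What follows is electronic energy at B3LYP-D3(BJ)/def2-SVP in the gas phase, with each barrier counted from the separated molecules, wherever nothing else is named. Taking the dispersion term away is the first change of level. At B3LYP-D3(BJ)/def2-SVP, in electronic energy, the D3(BJ) dispersion term lowers the barrier, counted from the separated molecules, by 9.0 kcal/mol. The second change goes to a different functional and a different basis set. In electronic energy in the gas phase, the change from B3LYP-D3(BJ)/def2-SVP to M06-2X/6-311+G(d,p)//B3LYP-D3(BJ)/def2-SVP raises the barrier, counted from the separated molecules, by 4.8 kcal/mol.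

How high, then, is the barrier at each level? Level after level on the same structures (the saddle point and the minima on both sides, from B3LYP-D3(BJ)/def2-SVP), the barrier in electronic energy above the separated molecules in the gas phase reads 11.4 kcal/mol at B3LYP-D3(BJ)/def2-SVP, 20.4 kcal/mol at B3LYP/def2-SVP and 16.2 kcal/mol at M06-2X/6-311+G(d,p).

A last question concerns the two ends of the path: what is the reaction energy at each level? The calculation arrives at a reaction energy of -30.5 kcal/mol at B3LYP-D3(BJ)/def2-SVP in the gas phase, in electronic energy, between the separate, relaxed molecules of the two sides. The next single point brings a reaction energy of -23.7 kcal/mol at B3LYP/def2-SVP//B3LYP-D3(BJ)/def2-SVP in the gas phase, in electronic energy, between the separate, relaxed molecules of the two sides. The remaining one brings a reaction energy of -32.2 kcal/mol at M06-2X/6-311+G(d,p)//B3LYP-D3(BJ)/def2-SVP in the gas phase, in electronic energy, between the separate, relaxed molecules of the two sides.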